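A: The forecaster's first thought on seeing `N/[CH:4]=[C:7](/O)[N:9]=[CH2:2]` was that this would be a ring closure over four electrons. The drawn structures say what must happen. C4-C2 forms and gives the four-membered ring of `N[C@H:4]1[CH2:2][N:9]=[C:7]1O`. C7-C4 drops to a single bond. C7-N9 rises to a double bond. C2-N9 drops to a single bond.

B: What did it make of the way the two ends meet?

A: The forecaster reasoned that the two end carbons would have to twist in the same sense while the new bond grows.

B: And the height of the climb?

A: The forecaster argued that turning a conjugated open chain into a small ring should cost a great deal. It thought that the amino group on C4 and the hydroxyl group on C7 would push electron density toward N9, and that this would ease the climb somewhat. It still expected the barrier to stay high.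

B: How long a new bond did it picture at the top?

A: The forecaster pictured a bond that would be closer than a mere contact, yet it expected a stretch beyond an ordinary single bond.

B: Where on the path did it put the top?

A: The forecaster assumed that the ring would lie above the open chain in energy. It concluded that the transition state should then look like the product, and it expected the ring to be largely made there.

B: Then geometry before energy. How do the reacting atoms sit at the saddle point?

A: They form a ring of four atoms, and the optimised structure has C4-C2 at 2.18 Å at the transition state. The forecast of 2.15 Å for C4-C2 came out 0.03 Å too short, which counts as a hit.

B: And once the ring is closed?

A: The path ends with C4-C2 at 1.56 Å at the product end of the path.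

B: Lengths are one measure. What of the bond orders, and how are they defined?

A: By way of definition, bond orders are Wiberg bond orders in the IAO basis and charges are IAO charges, at B3LYP-D3(BJ)/def2-SVP. The saddle point shows a C4-C2 bond order of 0.57 at the transition state and a C7-C4 bond order of 1.21. Around the nitrogen it shows a C7-N9 bond order of 1.50 and a C2-N9 bond order of 1.33.

B: Do these changes come in separate phases?

A: In the calculation, along the path the bonds change in one stage.

B: How far has the new bond come at the top?

A: By bond order, C4-C2 has made 54% of its change in bond order at the transition state. On the place of the saddle point along the path: the blind forecast that the transition state would be late does not hold: this is a central transition state.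

B: Now the energies. Under which convention?

A: For all of them, the level is ωB97M-V/def2-TZVP//B3LYP-D3(BJ)/def2-SVP in the gas phase and the energies are given in electronic energy, unless something else is named; a barrier is counted from the minimum at the reactant end of the path. Across the ring closure the calculation finds a -7.4 kcal/mol reaction energy in electronic energy between the minima at the two ends of the path at ωB97M-V/def2-TZVP//B3LYP-D3(BJ)/def2-SVP in the gas phase. At this level and between these minima, the forecaster's guess that the ring would lie above the open chain does not hold.

B: And the barrier, with the other functionals beside it?

A: On the same geometries, the barrier in electronic energy above the minimum at the reactant end of the path in the gas phase, always with the saddle point and the minima on both sides as optimised at B3LYP-D3(BJ)/def2-SVP, comes to 43.5 kcal/mol at B3LYP-D3(BJ)/def2-SVP, 42.0 kcal/mol at M06-2X/def2-TZVP and 39.6 kcal/mol at ωB97M-V/def2-TZVP. As for that last value, the blind forecast of 40.0 kcal/mol for the barrier in electronic energy above the minimum at the reactant end of the path at ωB97M-V/def2-TZVP//B3LYP-D3(BJ)/def2-SVP in the gas phase came out 0.4 kcal/mol too high, which counts as a hit.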